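To the forecaster, the methyl group on the ring alkene looked like the place to start. I write the step down with its labels: `N#Cc1cccc(/[N:4]=[CH:2]/[C:7]2=[C:5]([CH3:8])CCC2)c1>>N#Cc1cccc([NH:4]/[CH:2]=[C:7]2/CCC[C:5]2=[CH2:8])c1`

As drawn, from left to right, this step is a [1,5] sigmatropic shift of hydrogen from a methyl group, cis to the imine carbon and facing the lone pair of nitrogen, to the nitrogen of a 1-azadiene, giving a dienamine.

I read the drawing atom by atom. C8 is the methyl carbon, and it sits on C5. C5 and C7 are ring carbons joined by a drawn double bond. C7 carries C2, the imine carbon. C2 is doubly bonded to N4. N4 carries the benzene ring with its cyano group. H8 stands on C8 at the left and on N4 at the right. That settles the bonds. The new bond H8-N4 forms and H8-C8 breaks. C8-C5 rises to a double bond. C5-C7 drops to a single bond. C7-C2 rises to a double bond. C2-N4 drops to a single bond.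

Now the forecaster's line of thought, step by step. It reasoned that the hydrogens of the methyl group would be allylic in character. It expected that character to help the carbon-hydrogen bond loosen. The forecaster judged N4 to be a reasonable acceptor for H8. It expected the new nitrogen-hydrogen bond to be strong and to form readily. The forecaster reasoned that a nitrogen end should lower the barrier somewhat against a carbon end. It guessed one figure for the barrier from that. The forecaster pictured H8 shared between C8 and N4 with both partial bonds stretched. It guessed a length for each and expected H8-C8 to be the longer. The forecaster expected the product to lie somewhat above the reactant in energy. It reasoned that this should push the transition state toward the product side. It judged that H8-C8 would be broken beyond the middle of its change and that H8-N4 would be close to its final length. It concluded that the transition state would be late.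

I turn to the calculation and begin with the geometry. The path has a single stage. The optimised saddle point has a single imaginary frequency of 1829i cm-1. Of the stretching of the two forming and breaking bonds in the imaginary mode, H8-N4 makes up 53%.

I take the breaking bond now. It begins with an H8-C8 distance of 1.10 Å at the reactant end of the path. The stretched bond then stands with an H8-C8 distance of 1.40 Å at the transition state. The forecast of 1.40 Å for H8-C8 was exactly right, which counts as a hit.

On to the nitrogen side. The finished bond has an H8-N4 distance of 1.01 Å at the product end of the path. The partial bond stands with an H8-N4 distance of 1.34 Å at the transition state. The forecast of 1.30 Å for H8-N4 was 0.04 Å too short, which counts as a hit. Still, the partial bond stands further from its final length than the forecaster judged in calling it close.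

How high is the climb? Here the level is ωB97M-V/def2-TZVP//B3LYP-D3(BJ)/def2-SVP in the gas phase, energies are told in electronic energy and a barrier is measured from the minimum at the reactant end of the path, save where something else is named. The calculation gives a barrier of 30.0 kcal/mol above the minimum at the reactant end of the path, in electronic energy at ωB97M-V/def2-TZVP//B3LYP-D3(BJ)/def2-SVP in the gas phase. The blind forecast of 33.0 kcal/mol for the barrier in electronic energy above the minimum at the reactant end of the path at ωB97M-V/def2-TZVP//B3LYP-D3(BJ)/def2-SVP in the gas phase was 3.0 kcal/mol too high. Next comes a reaction energy of 4.1 kcal/mol between the minima at the two ends of the path, in electronic energy at ωB97M-V/def2-TZVP//B3LYP-D3(BJ)/def2-SVP in the gas phase.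

Now the electrons. The charges are IAO charges and the bond orders are of Wiberg's kind, in the IAO basis, at B3LYP-D3(BJ)/def2-SVP. The two bonds to the moving hydrogen stand with a bond order of 0.45 for H8-C8 at the transition state and a bond order of 0.43 for H8-N4. Along the chain I read a bond order of 1.35 for C8-C5 and a bond order of 1.37 for C7-C2. Then come a bond order of 1.38 for C5-C7 and a bond order of 1.45 for C2-N4. For the moving atom I set H8 with a charge of 0.16 e at the reactant end of the path beside H8 with a charge of 0.21 e at the transition state. For the nitrogen I set N4 with a charge of -0.28 e at the reactant end of the path beside N4 with a charge of -0.25 e at the transition state.

Where does the transition state sit? H8-C8 has covered 53% of the way to its product bond order. H8-N4 has covered 49% of the way to its product bond order. On average the two forming and breaking bonds stand at 51% of their change in bond order. The blind forecast that the transition state would be late does not hold: the transition state is central.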